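`CC(=O)C[N+:4]([B-:2](F)(F)[CH2:7][CH:3]=[CH2:1])=[CH2:5]`

In the adduct, the boron atom B2 carries two fluorine atoms, is bonded to N4 and holds an allyl group through C7. Along that allyl group, C7 is joined to C3, and C3 is double-bonded to the terminal carbon C1. N4 bears a methylene group that leads on to a ketone carbonyl, and it is double-bonded to the methylene carbon C5. N4 carries the formal positive charge and B2 the formal negative charge. The reaction as drawn is `CC(=O)C[N+:4]([B-:2](F)(F)[CH2:7][CH:3]=[CH2:1])=[CH2:5]>>CC(=O)C[N:4]([B:2](F)F)[CH2:5][CH2:1][CH:3]=[CH2:7]`. As drawn, from left to right, this step is a transfer of the allyl group from boron to the imine carbon within the adduct of an allylborane with an imine, over a ring of six, giving an aminoborane.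

The two carbon ends that meet are C1 and C5: C1-C5 forms and, in the same step, C7-B2 breaks. C3-C7 rises to a double bond, C1-C3 drops to a single bond, and N4-C5 drops to a single bond. The product carries no formal charges, and its boron atom holds two fluorine atoms and the nitrogen. The reacting atoms form a ring of six atoms, and the transition state has a chair shape. How high is the saddle point of this step? What number does the barrier take in each kind of energy, and what number at each level of theory on the same geometries?

The setting, unless another is named: electronic energy, ωB97M-V/def2-TZVP//B3LYP-D3(BJ)/def2-SVP, the gas phase, with a barrier measured from the reactant at its lowest located minimum. The step then has an 8.0 kcal/mol barrier at ωB97M-V/def2-TZVP//B3LYP-D3(BJ)/def2-SVP in the gas phase, in electronic energy, above the reactant at its lowest located minimum. Zero-point energy comes next, with an 8.4 kcal/mol barrier at ωB97M-V/def2-TZVP//B3LYP-D3(BJ)/def2-SVP in the gas phase, in electronic energy with zero-point energy, above the reactant at its lowest located minimum. Enthalpy gives a 7.5 kcal/mol barrier at ωB97M-V/def2-TZVP//B3LYP-D3(BJ)/def2-SVP in the gas phase, in enthalpy, above the reactant at its lowest located minimum. The harmonic free energy gives a 10.2 kcal/mol barrier at ωB97M-V/def2-TZVP//B3LYP-D3(BJ)/def2-SVP in the gas phase, in free energy (harmonic, 1 atm), above the reactant at its lowest located minimum. The treatment of low modes gives a 9.6 kcal/mol barrier at ωB97M-V/def2-TZVP//B3LYP-D3(BJ)/def2-SVP in the gas phase, in free energy (low modes after Grimme, 1 atm), above the reactant at its lowest located minimum. The standard state of a free energy for dissolved species is the reference concentration to which the free energy of each species is referred. On that footing the harmonic treatment gives a 10.2 kcal/mol barrier at ωB97M-V/def2-TZVP//B3LYP-D3(BJ)/def2-SVP in the gas phase, in free energy (harmonic, 1 M), above the reactant at its lowest located minimum. The low-mode treatment gives a 9.6 kcal/mol barrier at ωB97M-V/def2-TZVP//B3LYP-D3(BJ)/def2-SVP in the gas phase, in free energy (low modes after Grimme, 1 M), above the reactant at its lowest located minimum.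

The kind of energy now stays electronic and the level of theory varies. One set of structures, the saddle point and the minima on both sides as optimised at B3LYP-D3(BJ)/def2-SVP, gives a barrier in electronic energy above the reactant at its lowest located minimum in the gas phase of 4.4 kcal/mol at B3LYP-D3(BJ)/def2-SVP, 2.4 kcal/mol at PBE0-D3(BJ)/def2-SVP, 2.9 kcal/mol at PBE0-D3(BJ)/def2-TZVP, 7.1 kcal/mol at ωB97X-D/6-311+G(d,p) and 8.0 kcal/mol at ωB97M-V/def2-TZVP. Against the level that gave the geometries, in electronic energy in the gas phase, the change from B3LYP-D3(BJ)/def2-SVP to PBE0-D3(BJ)/def2-SVP//B3LYP-D3(BJ)/def2-SVP lowers the barrier, counted from the reactant at its lowest located minimum, by 2.0 kcal/mol. For the second basis set of that functional, in electronic energy in the gas phase, the change from B3LYP-D3(BJ)/def2-SVP to PBE0-D3(BJ)/def2-TZVP//B3LYP-D3(BJ)/def2-SVP lowers the barrier, counted from the reactant at its lowest located minimum, by 1.5 kcal/mol. In the other direction, in electronic energy in the gas phase, the change from B3LYP-D3(BJ)/def2-SVP to ωB97X-D/6-311+G(d,p)//B3LYP-D3(BJ)/def2-SVP raises the barrier, counted from the reactant at its lowest located minimum, by 2.7 kcal/mol.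

Where does the step lead? The aminoborane lies at a -24.6 kcal/mol reaction energy at B3LYP-D3(BJ)/def2-SVP in the gas phase, in electronic energy, between the minima at the two ends of the path. The path ends with a -26.5 kcal/mol reaction energy at ωB97M-V/def2-TZVP//B3LYP-D3(BJ)/def2-SVP in the gas phase, in electronic energy, between the minima at the two ends of the path.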